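What sits on and next to the reacting atoms? Read it off the drawing with me: `F[C:9]1=[C:4](Cl)[CH2:8][C:3](=[O:6])[CH2:7]1>>[O+:6]#[C-:3].F[C:9](=[CH2:7])[C:4](Cl)=[CH2:8]`. You see C3 as a ketone carbon bearing O6, flanked by two methylene carbons, C7 and C8, while C9 carries fluorine and C4 carries chlorine.

The step drawn here, read from left to right, is a cheletropic loss of carbon monoxide from a cyclic ketone to a diene.

Which molecules stand on each side? On the left you have one ring of five atoms, C3, C7, C9, C4 and C8, with a double bond between C9 and C4. On the right you have two molecules: carbon monoxide, `[C-:3]#[O+:6]`, and the open-chain diene `[CH2:7]=[C:9](F)[C:4](=[CH2:8])Cl`. Which bonds are gone? C7-C3 breaks and C8-C3 breaks. And what is new in the diene? C7-C9 rises to a double bond, C4-C8 rises to a double bond, and C9-C4 drops to a single bond. In carbon monoxide you find C3-O6 drawn as a triple bond, with the formal negative charge on C3 and the formal positive charge on O6.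

One set of geometries, optimised at B3LYP-D3(BJ)/def2-SVP, serves both levels; all energies are electronic energies in the gas phase; reaction energies are differences between the separate, relaxed molecules of the two sides. From B3LYP/def2-SVP to B3LYP-D3(BJ)/def2-SVP this step's reaction energy goes from 23.0 kcal/mol to 26.1 kcal/mol; that is a shift of +3.1 kcal/mol. Within the class, over 454 counted steps, the same change of level shifts the reaction energy by +3.7 kcal/mol in the median, by +2.7 kcal/mol to +4.2 kcal/mol in eight of ten; among those counted, this step lies inside that span. As to a further step of the class, its reaction energy at B3LYP/def2-SVP plus 3.7 kcal/mol stands for the one at B3LYP-D3(BJ)/def2-SVP, give or take 1.0 kcal/mol, as far as that span reaches from the median; what the margin covers is the shift's spread among the counted steps, not the error of either level. This step by the rule: 23.0 kcal/mol plus 3.7 kcal/mol comes to 26.7 kcal/mol; the value computed at B3LYP-D3(BJ)/def2-SVP is 26.1 kcal/mol, a gap of 0.6 kcal/mol, inside the margin.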